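The forecaster could see the structures and which bonds change, and it could see no number of the calculation. The step as drawn runs `O=C(c1cccc(-[c:9]2[n:1][s:7][c:4](=O)[o:2]2)c1)C(F)(F)F>>O=C(c1cccc([C:9]#[N+:1][S-:7])c1)C(F)(F)F.O=[C:4]=[O:2]`. The step drawn here, read from left to right, is a loss of carbon dioxide from a 1,3,4-oxathiazol-2-one to a nitrile sulfide. The ring has five members: C9, N1, S7, C4 and O2, with a second oxygen on C4 outside the ring. C9 also carries an aryl group, and that group bears a trifluoroacetyl group in the meta position. In the drawing two bonds break, C9-O2 and S7-C4, and nothing new is joined. The piece that leaves holds C4 and O2 as carbon dioxide, and the piece that stays has a triple bond between C9 and N1.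

The forecaster reasoned that the step would have to pay for breaking two bonds in a single transition state, and it expected the barrier to carry that cost. The forecaster judged C9-O2 the more polar of the two bonds and mistook it for the weaker, though a C-O bond is normally stronger than a C-S bond, and it expected C9-O2 to be stretched but still present at the transition state. The forecaster reasoned that S7-C4 would start out longer and that sulfur was large and soft, and it expected this bond to stretch considerably further. The forecaster pictured fragments already recognisable with both bonds still partly there, and it expected the transition state to sit centrally between reactant and products.

Now the calculation, beginning with the ring as it stands at the start. The computed ring has a C9-O2 distance of 1.36 Å at the reactant end of the path and an S7-C4 distance of 1.79 Å. The saddle point has a single imaginary frequency of 417i cm-1, and its structure shows a C9-O2 distance of 2.04 Å at the transition state. The forecast of 1.95 Å for C9-O2 came out 0.09 Å too short, which counts as a hit. On the sulfur side the optimised structure has an S7-C4 distance of 2.21 Å. The forecast of 2.45 Å for S7-C4 came out 0.24 Å too long. As for the motion across the saddle point, of the stretching of the two breaking bonds in the imaginary mode, C9-O2 makes up 58%.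

The next question is how far each bond has come. Two terms need fixing for that: by bond order is meant the Wiberg bond order in the IAO basis, by charge the IAO charge, at B3LYP-D3(BJ)/def2-SVP. The ring bonds that break stand at a C9-O2 bond order of 0.27 at the transition state and an S7-C4 bond order of 0.51. Two of the bonds that remain show a C9-N1 bond order of 2.22 and a C4-O2 bond order of 1.54. Sulfur can be followed by its charge, with S7 with a charge of 0.36 e at the reactant end of the path and S7 with a charge of 0.11 e at the transition state. Oxygen in the ring shows O2 with a charge of -0.30 e at the reactant end of the path and O2 with a charge of -0.43 e at the transition state. C9-O2 stands at 74% of its change in bond order, and S7-C4 stands at 51% of its change in bond order. On average the two breaking bonds stand at 62% of their change in bond order. The blind forecast that the transition state would be central does not hold: this is a late transition state. The path has a single stage.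

That leaves the energies, and barriers are counted from the reactant at its lowest located minimum; unless something else is named they are given in free energy (low modes after Grimme, 1 M), in the gas phase, at ωB97M-V/def2-TZVP//B3LYP-D3(BJ)/def2-SVP. Comparing the two sides of the drawing, the calculation gives a reaction energy in free energy (low modes after Grimme, 1 M) between the separate, relaxed molecules of the two sides at ωB97M-V/def2-TZVP//B3LYP-D3(BJ)/def2-SVP in the gas phase that comes to 10.4 kcal/mol. The climb to the saddle point comes out as a 39.9 kcal/mol barrier in free energy (low modes after Grimme, 1 M) above the reactant at its lowest located minimum at ωB97M-V/def2-TZVP//B3LYP-D3(BJ)/def2-SVP in the gas phase. The blind forecast of 33.0 kcal/mol for the barrier in free energy (low modes after Grimme, 1 M) above the reactant at its lowest located minimum at ωB97M-V/def2-TZVP//B3LYP-D3(BJ)/def2-SVP in the gas phase came out 6.9 kcal/mol too low.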